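Notes to self on one azide step. The forecaster could see the structures, the bonds that change, the level, the medium and what was asked. It could see no number of the calculation. The step as drawn: `COc1ccc([N:3]=[N+:8]=[N-:1])cc1.C/[CH:4]=[CH:5]\[N+](=O)[O-]>>COc1ccc([N:3]2[N:8]=[N:1][C@@H:4](C)[C@H:5]2[N+](=O)[O-])cc1`. The step drawn here, read from left to right, is a 1,3-dipolar cycloaddition of an azide to an alkene. Partner A is `COc1ccc([N:3]=[N+:8]=[N-:1])cc1`, which bears N1, N3 and N8, and partner B is `C/[CH:4]=[CH:5]\[N+](=O)[O-]`, which bears C4 and C5.

Reading the drawing: N1 is the terminal nitrogen of the azide, and N3 carries the aryl ring with its para-methoxy group. C4 carries the methyl group and C5 carries the nitro group. Two bonds form, N1-C4 and N3-C5, and they close a five-membered ring in the product. In the same step C5-C4 drops to a single bond, and N3-N8 drops to a single bond too.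

From these structures the forecaster reasoned that the nitro group would pull electron density out of the alkene. That should make C4 the electrophilic end of the alkene, with the larger coefficient in the empty orbital. The forecaster mistook N1 for the nucleophilic end, which in an azide is the substituted nitrogen, here N3, and it reasoned that N1 should gain further electron density from the para-methoxy donor. The forecaster expected N1-C4 to be the more advanced and shorter forming bond at the transition state, and it expected N3-C5 to be the longer one. The strong polarization was thought to push the two lengths further apart.

For the barrier, the forecaster argued that the nitro group would lower the empty orbital of the alkene and that the methoxyaryl group would raise the filled orbital of the azide. A narrower gap should bring the barrier down against a plain azide and a plain alkene. The methyl group should deactivate the alkene mildly, so the barrier should sit somewhat above the lowest values for activated cases of this kind. The forecaster pictured long forming bonds and little pyramidalization at the transition state, and it concluded that the transition state would lie early on the way to the product.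

Time for the calculation. Unless something else is named, an energy here is an electronic energy at B3LYP-D3(BJ)/def2-TZVP on geometries from B3LYP-D3(BJ)/def2-SVP in the gas phase and a barrier is counted from the separated molecules. Across the whole step the calculation gives a reaction energy that comes to -22.8 kcal/mol between the separate, relaxed molecules of the two sides, in electronic energy at B3LYP-D3(BJ)/def2-TZVP//B3LYP-D3(BJ)/def2-SVP in the gas phase. Getting over the saddle point takes a 15.1 kcal/mol barrier above the separated molecules, in electronic energy at B3LYP-D3(BJ)/def2-TZVP//B3LYP-D3(BJ)/def2-SVP in the gas phase. The blind forecast of 16.5 kcal/mol for the barrier in electronic energy above the separated molecules at B3LYP-D3(BJ)/def2-TZVP//B3LYP-D3(BJ)/def2-SVP in the gas phase was 1.4 kcal/mol too high, which counts as a hit.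

Then the geometry of that saddle point, one forming bond at a time. The optimised structure has an N1-C4 distance of 1.97 Å at the transition state. The forecast of 2.05 Å for N1-C4 was 0.08 Å too long, which counts as a hit. The other forming bond shows an N3-C5 distance of 2.19 Å. The forecast of 2.35 Å for N3-C5 was 0.16 Å too long.

What remains is how far the bonds have come at that point. By bond order is meant the Wiberg bond order in the IAO basis, by charge the IAO charge, at B3LYP-D3(BJ)/def2-SVP. Along the path the bonds change in one stage. The forming bonds carry a bond order of 0.46 for N1-C4 at the transition state and a bond order of 0.30 for N3-C5. Inside the two partners, the saddle point has a bond order of 1.40 for N3-N8, a bond order of 1.40 for C5-C4 and a bond order of 2.04 for N8-N1. Between the partners, partner A has given up 0.05 e of charge at the transition state, and partner B has taken up 0.05 e of charge at the transition state. In terms of progress, N1-C4 has made 46% of its change in bond order at the transition state, and N3-C5 has made 29% of its change in bond order. On average the two forming bonds stand at 37% of their change in bond order. The blind forecast that the transition state would be early holds: the saddle point is early. This step's reaction energy is better taken from ωB97M-V/def2-TZVP, which on the same geometries gives -33.8 kcal/mol.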